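`CC1N[C:2](C)([CH3:5])[NH:9][C:8]1=O`

The ring of four reacting atoms at the saddle point, C2, C5, C8 and N9, belongs to the step `CC1N[C:2](C)([CH3:5])[NH:9][C:8]1=O>>[H]/[N:9]=[C:2](\C)NC(C)[C:8](=O)[CH3:5]`. The bonds that change in this step: a carbon-carbon bond forms, a carbon-carbon bond breaks, a carbon-nitrogen bond breaks and a carbon-nitrogen single bond becomes a double bond; the members of its class, steps that start from one molecule, drawn from two public data sets and recomputed here, share this pattern. In the steps of one class the same bonds change and the same ones share an atom; the members have at most 10 non-hydrogen atoms. The reactant is a cyclic amide with a five-membered ring. C2 carries two methyl groups, one of them the labelled C5, and is bonded to N9 and to the other ring nitrogen, which bears a hydrogen. N9 also bears a hydrogen and is the amide nitrogen, bonded to the carbonyl carbon C8. On its other side C8 is bonded to an unlabelled ring carbon that bears one methyl group and one hydrogen, and this carbon closes the ring to the other nitrogen. The C2-C5 bond breaks, and the C5-C8 bond forms, so the methyl group C5 passes from C2 to the carbonyl carbon. The N9-C8 bond breaks, which opens the ring, and C2-N9 rises to a double bond. The product is an open chain with two new functions: C8 now bears C5 and is the carbonyl carbon of a methyl ketone, and C2, with one methyl group left, is the central carbon of an amidine. Both barriers count from the minimum at the reactant end of the path, at B3LYP-D3(BJ)/def2-SVP in the gas phase, with geometries and harmonic frequencies of that level; in this class one molecule passes through the saddle point. Vibrations keep half a quantum each even at absolute zero: the zero-point energy; its change on the way to the saddle point goes into the barrier. For this step the calculation gives 80.8 kcal/mol in electronic energy and 77.3 kcal/mol with zero-point energy: its correction is -3.5 kcal/mol. The class is counted over 151 steps: their median correction is -3.2 kcal/mol, and four in five of them fall between -4.2 kcal/mol and -2.4 kcal/mol; the step told here lies inside that range. Taking 3.2 kcal/mol off the electronic barrier of each of these steps gave the one with zero-point energy to within 1.0 kcal/mol in at least four cases in five: the margin to keep. What the median correction gives here, 77.6 kcal/mol, misses the computed 77.3 kcal/mol by 0.3 kcal/mol: inside the margin.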